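I start where the forecaster started. On seeing `CC(C)(C)/[CH:4]=[CH:2]/[CH2:6][B:8](F)F>>CC(C)(C)[C@H:4]([CH:2]=[CH2:6])[B:8](F)F` the forecaster thought of boron and its empty p orbital. The step drawn here, read from left to right, is a 1,3-borotropic shift of an allylboron compound.

I read the drawing before I go on. B8 carries two fluorines. On the left it sits on the end carbon C6. On the right it sits on C4, the carbon that bears the tert-butyl group. So B8-C6 breaks and B8-C4 forms. C2-C4 drops to a single bond, and C6-C2 rises to a double bond. That is all the drawing tells me, and I commit to that reading.

Now the reasoning from the structures. The forecaster thought the empty p orbital would make the migration possible. The forecaster reasoned that the two fluorines would keep boron strongly electrophilic. That should ease the barrier. The forecaster argued that the tert-butyl group on C4 would push the other way. Boron would have to attach to a secondary carbon next to a quaternary one. The product was expected to lie above the reactant in free energy. The transition state should pay part of that cost. The forecaster reasoned that a migration climbing overall should have a transition state shifted toward the product. From these two effects the forecaster concluded on one figure for the barrier and one distance each for B8-C4 and B8-C6. The forecaster also concluded that the transition state would be late.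

That is the forecast. I turn to the calculation and take one question at a time.

Is there a saddle point for this migration? The calculation locates one with a single imaginary frequency of 495i cm-1. Next I ask how the path is built. The path runs in one stage.

Now the distances. I begin with the bond that breaks, since I can follow it from the left side of the drawing. The reactant has B8-C6 measuring 1.57 Å at the reactant end of the path. The saddle point has B8-C6 measuring 1.86 Å at the transition state. The forecast of 2.20 Å for B8-C6 was 0.34 Å too long.

I go over to the bond that forms and start this time from the right side of the drawing. The product has B8-C4 measuring 1.57 Å at the product end of the path. The saddle point has B8-C4 measuring 1.79 Å at the transition state. The forecast of 2.10 Å for B8-C4 was 0.31 Å too long. I set the two distances side by side. B8-C6 at the transition state, 1.86 Å, is longer than B8-C4, 1.79 Å.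

Distances alone leave me short of a full description. I want bond orders as well. Bond orders are Wiberg bond orders in the IAO basis and charges are IAO charges, at B3LYP-D3(BJ)/def2-SVP. For the two bonds to boron, the saddle structure has B8-C4 with a bond order of 0.56 at the transition state and B8-C6 with a bond order of 0.52. Along the carbon chain it has C6-C2 with a bond order of 1.30 and C2-C4 with a bond order of 1.25.

How far has each boron bond come? B8-C4 stands at 58% of its change in bond order. B8-C6 stands at 47% of its change in bond order. On average the two forming and breaking bonds stand at 53% of their change in bond order. I note a synchronicity of 0.89 at the transition state. The blind forecast that the transition state would be late does not hold: the transition state is central.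

I check the motion itself next. The imaginary mode is what carries boron across. B8-C4 makes up 42% of the stretching of the two forming and breaking bonds in the imaginary mode. B8-C6 makes up 58% of the stretching of the two forming and breaking bonds in the imaginary mode.

Then the charges on the two end carbons, each beside its own starting value. For the carbon that loses boron, the reactant has C6 with a charge of -0.44 e at the reactant end of the path, and the saddle point has C6 with a charge of -0.36 e at the transition state. For the carbon that receives boron, the reactant has C4 with a charge of -0.14 e at the reactant end of the path, and the saddle point has C4 with a charge of -0.22 e at the transition state.

One question is left, and I have kept it for the end: how high is the pass? Energies are given in free energy (harmonic, 1 atm) at PBE0-D3(BJ)/def2-TZVP//B3LYP-D3(BJ)/def2-SVP in the gas phase, unless something else is named, and a barrier is counted from the minimum at the reactant end of the path. For this migration the calculation gives a barrier of 31.3 kcal/mol in free energy (harmonic, 1 atm) above the minimum at the reactant end of the path at PBE0-D3(BJ)/def2-TZVP//B3LYP-D3(BJ)/def2-SVP in the gas phase. The blind forecast of 23.0 kcal/mol for the barrier in free energy (harmonic, 1 atm) above the minimum at the reactant end of the path at PBE0-D3(BJ)/def2-TZVP//B3LYP-D3(BJ)/def2-SVP in the gas phase was 8.3 kcal/mol too low.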